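`CC(C)(C)C[C:5]#[CH:6].C[S:4][OH:9]`

Start with what you can read off the drawing. On the alkyne, C6 is the terminal carbon and carries one hydrogen of its own, while C5 carries a methylene group that leads on to a tert-butyl group. On the partner, S4 carries a methyl group and O9, and O9 carries H9. Here is the reaction in full: `CC(C)(C)C[C:5]#[CH:6].C[S:4][OH:9]>>CC(C)(C)C[C:5](=[CH2:6])[S@:4](C)=[O:9]`. As drawn, from left to right, this step is a syn addition of a sulfenic acid to an alkyne over five centres, giving the vinyl sulfoxide. Which bonds change, then? You can count two that form and one that breaks. Where does H9 go? O9-H9 breaks, and H9 ends up on the terminal carbon: C6-H9 forms, and C6 now bears two hydrogens. And what happens at the internal carbon? C5-S4 forms, and C5 now bears sulfur beside its methylene group. Between these two carbons, C5-C6 is drawn triple in the alkyne and double in the product. S4 now bears three groups: its methyl group, C5 and O9, and you will see its bond to O9 drawn double.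
Geometries from B3LYP-D3(BJ)/def2-SVP; on them electronic energies in the gas phase, barriers from the separated molecules. +1.5 kcal/mol: by so much this step's barrier moves from B3LYP-D3(BJ)/def2-SVP, 7.7 kcal/mol, to B3LYP-D3(BJ)/def2-TZVP, 9.2 kcal/mol. In its class the 338 steps computed alike have a median move of +1.7 kcal/mol; the middle eight tenths reach from +1.2 kcal/mol to +2.8 kcal/mol: this step lies inside that span. The class's median added to the barrier at B3LYP-D3(BJ)/def2-SVP estimates the barrier at B3LYP-D3(BJ)/def2-TZVP for a next step computed alike, 1.1 kcal/mol being the allowance: it held in eight of ten or more of these steps. This step itself: 7.7 kcal/mol at B3LYP-D3(BJ)/def2-SVP against 9.2 kcal/mol at B3LYP-D3(BJ)/def2-TZVP, 1.5 kcal/mol apart; with the median added 9.4 kcal/mol, 0.2 kcal/mol apart: within the allowance. This step belongs to the 338 steps counted.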